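The forecaster could see the drawn structures, the bonds that change and the question asked of the step. What it could not see was any number from the calculation. As a synthetic chemist, I start where it started, with the drawing: `C[Si](C)(C)O[C:3]1=[C:8](C)[CH2:7]S[CH2:1]1>>C[Si](C)(C)O[c:3]1[c:8](C)[cH:7]s[cH:1]1.[H][H]`.

The step drawn here, read from left to right, is a loss of dihydrogen from a five-membered ring (a 1,4-elimination across the ring).

The ring holds one sulfur and four carbons. C1 and C7 are the two ring carbons bonded to sulfur, and each carries one of the hydrogens that leave: H1 on C1, H7 on C7. C3 bears the trimethylsilyloxy group through its oxygen, C8 bears a methyl group, and C3 and C8 share the double bond of the starting ring. Both carbon-sulfur bonds stay in place as drawn. Read off the two sides, H1-C1 and C7-H7 break and H1-H7 forms, so the two hydrogens leave as one small molecule.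

The forecaster reasoned that this step should be thermally demanding because two strong carbon-hydrogen bonds would have to break at once. It thought the new hydrogen-hydrogen bond would form late and that the gain from the finished ring would come only at the end. The forecaster argued that the large driving force should pull the barrier down. It reasoned that the cost of stretching two carbon-hydrogen bonds in a cyclic transition state should still hold the barrier up. The forecaster reasoned that the siloxy group should make the C3 end electron rich and that the methyl on C8 should be a weaker donor. It expected the hydrogen on C1 to depart somewhat more readily, so H1-C1 should be slightly more stretched than C7-H7. The forecaster concluded that the transition state would look like neither the reactant nor the product.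

Now the calculation, beginning with what the step costs. For the energies, here the level is ωB97X-D/def2-TZVP//B3LYP-D3(BJ)/def2-SVP in the gas phase, energies are told in free energy (low modes after Grimme, 1 M) and a barrier is measured from the reactant at its lowest located minimum, save where something else is named. Between the two sides of the equation the calculation has a 5.6 kcal/mol reaction energy at ωB97X-D/def2-TZVP//B3LYP-D3(BJ)/def2-SVP in the gas phase, in free energy (low modes after Grimme, 1 M), between the separate, relaxed molecules of the two sides. At this level the step is uphill in free energy, so the forecaster's guess of a large driving force does not hold. The climb to the transition state comes out as a 62.0 kcal/mol barrier at ωB97X-D/def2-TZVP//B3LYP-D3(BJ)/def2-SVP in the gas phase, in free energy (low modes after Grimme, 1 M), above the reactant at its lowest located minimum. The blind forecast of 42.0 kcal/mol for the barrier in free energy (low modes after Grimme, 1 M) above the reactant at its lowest located minimum at ωB97X-D/def2-TZVP//B3LYP-D3(BJ)/def2-SVP in the gas phase was 20.0 kcal/mol too low.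

Next, the geometry, taking the carbon next to the siloxy-bearing ring atom to begin with. The optimised structure of the reactant has H1-C1 measuring 1.10 Å at the reactant end of the path. At the transition state the calculation shows H1-C1 measuring 1.54 Å at the transition state, and the forecast of 1.50 Å for H1-C1 was 0.04 Å too short, which counts as a hit.

Across the sulfur, the other carbon-hydrogen bond starts from C7-H7 measuring 1.11 Å at the reactant end of the path. The transition state has C7-H7 measuring 1.54 Å at the transition state; the forecast of 1.45 Å for C7-H7 was 0.09 Å too short, which counts as a hit. H1-C1 at the transition state, 1.54 Å, and C7-H7, 1.54 Å, are about the same. Between the two departing hydrogens the same structure shows H1-H7 measuring 1.04 Å at the transition state, and the path ends with H1-H7 measuring 0.76 Å at the product end of the path.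

How far has each bond come? For this, by bond order is meant the Wiberg bond order in the IAO basis, by charge the IAO charge, at B3LYP-D3(BJ)/def2-SVP. H1-C1 has covered 52% of the way to its product bond order at the transition state, and C7-H7 has covered 52% of the way to its product bond order. H1-H7 has covered 45% of the way to its product bond order. Inside the ring the transition state carries a bond order of 1.23 for C1-C3, a bond order of 1.27 for C8-C7 and a bond order of 1.48 for C3-C8.

The two hydrogens can also be followed by charge. H1 starts with a charge of 0.14 e on H1 at the reactant end of the path and moves to a charge of 0.01 e on H1 at the transition state. H7 starts with a charge of 0.13 e on H7 at the reactant end of the path and moves to a charge of -0.01 e on H7 at the transition state.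

Last comes the look of the whole event. Along the path H1-C1 and C7-H7 change together, and along the path the bonds change in one stage. The three forming and breaking bonds have made 50% of their change in bond order on average at the transition state, with a synchronicity of 0.95 at the transition state. The blind forecast that the transition state would be central holds: this is a central transition state.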